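`CC[N:6]=[N+:3]=[N-:1].CC(=O)OCC[C:9]#[CH:8]>>CC[n:6]1[n:3][n:1][cH:8][c:9]1CCOC(C)=O`

`CC[N:6]=[N+:3]=[N-:1].c1cncc(C[C:9]#[CH:8])c1>>CC[n:6]1[n:3][n:1][cH:8][c:9]1Cc1cccnc1`

One class holds both reactions shown: taken from left to right as drawn, either one is a 1,3-dipolar cycloaddition of an azide to an alkyne.

A single group separates the acetoxymethyl member from the 3-pyridyl member: an acetoxymethyl group in the one alkyne, a 3-pyridyl group in the other. On the left-hand side of each reaction stand two molecules. One is the azide, whose chain of N6, N3 and N1 carries an ethyl group on N6, with a formal positive charge on N3 and a formal negative charge on N1. The other is a terminal alkyne, its triple bond lying between C8, which bears a hydrogen, and C9. On the right-hand side of each reaction stands one molecule, a triazole: a ring of five atoms, N6, N3, N1, C8 and C9, free of formal charges. Two bonds are new there in both members, N6-C9 and N1-C8. None is gone: every connection of the left-hand side remains on the right-hand side, with N3-N1 and C9-C8 now ring bonds. The changed group sits on neither C9 nor C8; on both sides of each reaction, one methylene carbon stands between that group and C9.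

Either member's reaction energy is a difference between the separate, relaxed molecules of the two sides: right-hand side less left-hand side; the four numbers rest on the structures optimised in the gas phase; reaction energies are ranked with their signs, the more negative being the lower, and not ranked at 1.0 kcal/mol or less apart; only the medium changes; the reaction energies stay electronic and at B3LYP-D3(BJ)/def2-SVP. The reaction energies in the gas phase are -77.3 kcal/mol (the acetoxymethyl member) and -78.2 kcal/mol (the 3-pyridyl member): too close to call, the difference being 0.9 kcal/mol. Taken in a conductor-like polarizable continuum model of acetonitrile, the reaction energy is -78.7 kcal/mol in the acetoxymethyl member's case and -79.8 kcal/mol in the 3-pyridyl member's; the two differ by 1.1 kcal/mol, with the 3-pyridyl member the lower. The difference, the 3-pyridyl member's reaction energy less the acetoxymethyl member's, is what a formal exchange would cost or give: the 3-pyridyl member's reaction forwards together with the acetoxymethyl member's backwards. The acetoxymethyl member's reaction energy shifts by -1.4 kcal/mol between the gas phase and the conductor-like model of acetonitrile; the 3-pyridyl member's shifts by -1.6 kcal/mol; with its sign, the difference is -0.9 kcal/mol before and -1.1 kcal/mol after the change, 0.2 kcal/mol apart. For 420 counted pairs from 327 reactions of the class, a pair's difference changes by a median of 0.4 kcal/mol, against 1.2 kcal/mol for a reaction energy alone, both as sizes; in eight pairs out of ten the change is 1.0 kcal/mol or less; ranking is possible in the gas phase for 264 pairs: in the conductor-like model of acetonitrile the ranking comes out the same in 215, opposite in 1, too close to call in 48; this pair is one of the pairs counted for the class. For one more pair from the class, carry the difference in the gas phase over unchanged; eight times out of ten the difference in the conductor-like model of acetonitrile lies within 1.0 kcal/mol of that; the ranking is kept in 215 of 264 ranked pairs; for a single reaction energy the median shift is 1.2 kcal/mol: at least twice a difference's 0.4 kcal/mol; whether the continuum model is right in itself, these counts do not say. In this pair the difference changes by 0.2 kcal/mol, within the rule's 1.0 kcal/mol; the call is too close in the gas phase; in the conductor-like model of acetonitrile the lower reaction energy belongs to the 3-pyridyl member.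

How often such an estimate holds was counted on some computed cases of the class; for further cases it may hold less often.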